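`C=C[C:5]#[N+:8][O-:6].C/[N:2]=[CH:1]/CC(F)F>>C=C[C:5]1=[N:8][O:6][C@H:1](CC(F)F)[N:2]1C`

`C[C:5]#[N+:8][O-:6].C/[N:2]=[CH:1]/CC(F)F>>C[C:5]1=[N:8][O:6][C@H:1](CC(F)F)[N:2]1C`

Read from left to right, both reactions drawn here are of one class: each is a 1,3-dipolar cycloaddition of a nitrile oxide to an imine.

The imine is identical in the vinyl member and the methyl member, and so is the reacting core of the nitrile oxide. The imine has a methyl group on N2, present in both reactions and unrelated to the methyl member's name. Its carbon, C1, is double-bonded to N2 and carries one hydrogen and a two-carbon chain ending in two fluorines. The nitrile oxide has a chain of three reacting atoms: C5, N8 and O6. C5-N8 is a triple bond, N8 has a positive charge and O6 has a negative charge.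

Two bonds form in both reactions: C5-N2 joins the nitrile carbon to the imine nitrogen, and O6-C1 joins the oxygen to the imine carbon. C5-N8 drops to a double bond, and N2-C1 drops to a single bond.

The one group that is changed sits directly on C5, an atom that gains a new bond: a vinyl group in the vinyl member, a methyl group in the methyl member. Each product is a neutral five-membered ring running C5, N8, O6, C1, N2 and back to C5, with that group attached to C5 outside the ring.

Which barrier is the lower is said only for gaps over 1.0 kcal/mol; the barriers are given in electronic energy, all of them at B3LYP-D3(BJ)/def2-SVP; both members' barriers are counted from the separated molecules; both media use one set of geometries, optimised in the gas phase.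

The vinyl member's barrier stands at 2.7 kcal/mol and the methyl member's at 5.4 kcal/mol in the gas phase; the gap is 2.7 kcal/mol, and the lower barrier is the vinyl member's.

The vinyl member comes to a barrier of 4.0 kcal/mol in a conductor-like polarizable continuum model of toluene, the methyl member to one of 6.7 kcal/mol; the vinyl member's is the lower by 2.7 kcal/mol.

The vinyl member's barrier moves by +1.3 kcal/mol from the gas phase to the conductor-like model of toluene, the methyl member's by +1.3 kcal/mol; the gap, the methyl member's barrier less the vinyl member's, stays at +2.7 kcal/mol: unchanged to the tenth.

Over 69 counted pairs, made of 60 reactions of this class, the sizes of the moves have these medians: 1.3 kcal/mol for a barrier, 0.2 kcal/mol for a gap; for eight of ten gaps the move is 0.9 kcal/mol or less; counted over the 58 pairs whose gap is called in the gas phase: the same order in the conductor-like model of toluene in 54, the other order in none, too close to call in 4; the count takes in this pair too.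

With a further pair of the class in view, what the gap is in the gas phase serves as the estimate in the conductor-like model of toluene, and eight of ten stay within 0.9 kcal/mol of that; a single barrier is another matter: its median move, 1.3 kcal/mol, is at least twice the gap's, 0.2 kcal/mol; how true the continuum model is lies outside these numbers.

Worked on this pair: a move of 0.0 kcal/mol, within the allowance of 0.9 kcal/mol; and the order stands: the lower barrier is the vinyl member's in the gas phase and in the conductor-like model of toluene.

How often such an estimate holds was counted on some computed cases of the class; for further cases it may hold less often.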